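At the reactant end of the path every bond is still as drawn, so this is the place to read the structures. The reaction as drawn is `C/[C:7](C1OCCO1)=[S+:3]\[O-:1].CO[C:5]#[CH:6]>>CO[C:5]1=[CH:6][O:1][S:3][C@:7]1(C)C1OCCO1`.

As drawn, from left to right, this step is a 1,3-dipolar cycloaddition of a sulfine (a thiocarbonyl oxide) to an alkyne. This sulfine has two forms, and this step starts from the one with the larger group on carbon across from the oxygen; its barrier and reaction energy count from that form alone.

Take the sulfine. Its central atom is S3, which carries the plus charge. S3 has a double bond to C7 and a single bond to O1, and O1 carries the minus charge. C7 bears a methyl group and a side ring. That side ring has five atoms, two of them oxygen, and it comes through the step untouched. In the alkyne, C5 carries the methoxy group, C6 carries the hydrogen, and C5-C6 is a triple bond.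

Now compare the two sides of the arrow. Two bonds form. The new bond C7-C5 ties the carbon of the sulfine to the methoxy-bearing end of the alkyne, and the new bond O1-C6 ties the oxygen of the sulfine to the end with the hydrogen. On the right, C5, C6, O1, S3 and C7 make up one ring. C5-C6 is drawn as a double bond there, and C7-S3 as a single bond. The plus and minus charges are gone from the drawing. C7 now holds four different groups: S3, C5, the methyl group and the side ring. C5 keeps its methoxy group and C6 its hydrogen.

The drawings stop there, and the rest needs numbers. For those numbers, unless something else is named, an energy here is an electronic energy at B3LYP-D3(BJ)/def2-SVP in the gas phase and a barrier is counted from the complex of the two partners. The bond orders are of Wiberg's kind, in the IAO basis and the charges are IAO charges. The path runs in one stage.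

Where does the transition state lie? The transition state is reached at 38% of the stretch of the path in which the bonds change.

How far have the bond changes come there? Judged by how far the bond changes have come at the transition state, 32% on average (under 40% early, over 60% late), the transition state is early; the per cent of the stretch says where it lies on the way, which is another measure.

The atoms to watch are C7 and C5 on one side of the ring, O1 and C6 on the other. Once 38% of the stretch of the path in which the bonds change lies behind, the electronic energy at B3LYP-D3(BJ)/def2-SVP in the gas phase has come to 22.4 kcal/mol above the complex of the two partners; C7-C5 measures 2.18 Å (bond order 0.34), O1-C6 measures 2.21 Å (0.30).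

How high is the barrier of this step? The calculation gives a 22.4 kcal/mol barrier at B3LYP-D3(BJ)/def2-SVP in the gas phase, in electronic energy, above the complex of the two partners. Beside it stands a 30.1 kcal/mol barrier at ωB97M-V/def2-TZVP//B3LYP-D3(BJ)/def2-SVP in the gas phase, in electronic energy, above the complex of the two partners.

Next, read C7, C5, O1 and C6 again. Once 75% of the stretch of the path in which the bonds change lies behind, the electronic energy at B3LYP-D3(BJ)/def2-SVP in the gas phase has come to 5.9 kcal/mol below the complex of the two partners; C7-C5 measures 1.76 Å (bond order 0.83), O1-C6 measures 1.81 Å (0.80).

The point at 75% of that stretch is not the path's end: its energy stands 53.1 kcal/mol above the minimum at the product end of the path. For the whole step the calculation has a reaction energy of -59.0 kcal/mol at B3LYP-D3(BJ)/def2-SVP in the gas phase, in electronic energy, between the minima at the two ends of the path. The def2-SVP basis is too small for the bonds of oxidised sulfur. B3LYP-D3(BJ)/def2-SVP puts this step's reaction energy too low: on the same geometries ωB97M-V/def2-TZVP gives -50.9 kcal/mol.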